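How far is the barrier of this step corrected, and what margin do I keep on a further step of its class?

Begin with the groups on the reacting atoms, in the reaction as drawn: `CNC(=O)/[CH:9]=[CH:5]\[O:4][CH2:7]/[CH:2]=[CH:8]/C>>CNC(=O)[C@@H:9]([C@@H:8](C)[CH:2]=[CH2:7])[CH:5]=[O:4]`.

The step drawn here, read from left to right, is a Claisen-type [3,3]-sigmatropic rearrangement of an allyl vinyl or allyl aryl ether, sulfide or amine.

In the reactant, C9 carries a methylamide group through its carbonyl carbon and is joined by a double bond to C5, and C5 carries O4. O4 is joined to the methylene carbon C7, C7 to C2, and C2 by a double bond to C8, which carries a methyl group. In the step, C9-C8 forms and O4-C7 breaks. C5-O4 rises to a double bond, C7-C2 rises to a double bond, C9-C5 drops to a single bond and C2-C8 drops to a single bond. At the saddle point the reacting atoms form a ring of six atoms, a chair, and the carbonyl group on C9 is s-trans. New in the product is an aldehyde group at C5 and a vinyl group, C2 and C7, on C8; C9 now bears the methylamide group, C5 and C8, and C8 bears the methyl group.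

The two barriers are taken from the reactant at its lowest located minimum; one level serves throughout, B3LYP-D3(BJ)/def2-SVP in the gas phase, for geometries and harmonic frequencies too; in this class one molecule passes through the saddle point.

The zero-point energy is the vibrational energy left at absolute zero; the saddle point's share less the starting point's is added to the electronic barrier.

-1.2 kcal/mol: that is the correction of this step, whose barrier is 20.3 kcal/mol in electronic energy and 19.1 kcal/mol with zero-point energy.

Over 2,211 counted steps of the class: a median correction of -1.4 kcal/mol, -1.8 kcal/mol to -0.9 kcal/mol for four in five; this step's correction lies inside that range.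

With 1.4 kcal/mol taken off, the electronic barrier met the barrier with zero-point energy within 0.5 kcal/mol in at least four of five counted steps; the same serves for a further step of the class.

What the median correction gives here, 18.9 kcal/mol, misses the computed 19.1 kcal/mol by 0.2 kcal/mol: inside the margin.

How often such an estimate holds was counted on some computed cases of the class; for further cases it may hold less often.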